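The ring in which the bonds change holds five reacting atoms at the saddle point of this step: `CC/[C:4](C)=[S+:9]/[O-:3].CC(=O)[C:5]#[CH:2]>>CC[C@@:4]1(C)[S:9][O:3][CH:2]=[C:5]1C(C)=O`. Three of those atoms come from `CC/[C:4](C)=[S+:9]/[O-:3]`, where C4 carries a methyl group and an ethyl group and is doubly bonded to S9, and S9 in turn carries O3. As drawn, S9 bears a formal positive charge and O3 a formal negative one, on neighbouring atoms of the chain C4, S9, O3. The other two atoms come from `[CH:2]#[C:5]C(C)=O`, whose carbon-carbon triple bond joins C5, which bears the acetyl group, to C2, which bears the terminal hydrogen. Neither reactant holds a ring as drawn. The product `CC[C@@:4]1(C)[S:9][O:3][CH:2]=[C:5]1C(C)=O` holds one of five atoms, running C4, S9, O3, C2, C5 and back to C4.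

Reading across the arrow, two new bonds appear. C4-C5 forms at the carbon that bears the acetyl group, and O3-C2 forms at the carbon that keeps its hydrogen. C4-S9 drops to a single bond. C5-C2 drops to a double bond, which stands in the ring of the product. S9 and O3 remain joined as drawn, and their formal charges are gone from the product. The acetyl group stands outside the ring on C5, and its carbonyl takes no part in the bonds that change. The methyl and ethyl groups likewise stay on C4, which ends with four different neighbours and is drawn as a stereocentre.

Each number in a solvent rests on single points at the gas-phase geometries, in electronic energy at B3LYP-D3(BJ)/def2-SVP, and is set against the gas phase; the barrier is counted from the complex of the two partners; up to 0.5 kcal/mol counts as about the same. For this step the calculation gives a barrier of 15.8 kcal/mol in the gas phase. In the conductor-like model acetonitrile lowers the barrier by 0.8 kcal/mol and toluene lowers it by 0.4 kcal/mol: the second counts as about the same as in the gas phase. In SMD acetonitrile lowers the barrier by 1.1 kcal/mol and toluene lowers it by 0.3 kcal/mol: the second counts as about the same as in the gas phase. Which of the two continuum models is used, the conductor-like one or SMD, moves the barrier by no more than 0.5 kcal/mol for either solvent. Charges are IAO charges. The labelled atoms are C4, S9 and O3 of the one reactant and C5 and C2 of the other; at them C4-C5 forms, O3-C2 forms, C4-S9 drops to a single bond and C5-C2 drops to a double bond. At the transition state the labelled atoms bear 0.50 e less charge, signs aside, than at the reactant end of the path. Take 100 steps computed alike whose labelled atoms bear over 0.10 e less charge, signs aside, at the transition state: acetonitrile in the conductor-like model lowers the barrier in 31 of them, leaves it about the same in 36 and raises it in 33; this step is among the 31 with the lower barrier; in SMD acetonitrile lowers this step's barrier. The def2-SVP basis is too small for the bonds of oxidised sulfur. For steps of this kind the more reliable ωB97M-V/def2-TZVP puts the gas-phase barrier about 7 kcal/mol higher than B3LYP-D3(BJ)/def2-SVP does, which would make it about 23 kcal/mol for this step.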